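The forecaster could see the structures, the bonds that change, the level, the medium and the question put to it. It could see no number of the calculation. I begin from the same place, with the step as drawn: `C[CH2:6]\[CH:5]=[CH:8]/[CH:7]=[CH:1]\C=C\Cl>>C/[CH:6]=[CH:5]/[CH:8]=[CH:7]\[CH2:1]/C=C/Cl`.

The step drawn here, read from left to right, is a [1,5]-sigmatropic hydrogen shift.

I read the chain before anything else. C6 carries H6 and a methyl group. C6 is joined to C5, C5 is double-bonded to C8, C8 is joined to C7, and C7 is double-bonded to C1. C1 carries the chlorovinyl group. I count C6, C5, C8, C7, C1: five carbons, with H6 at one end of them and its destination at the other.

Now I write down the changes, one at a time. H6-C6 breaks. H6-C1 forms. C6-C5 rises to a double bond. C8-C7 rises to a double bond. C5-C8 drops to a single bond. C7-C1 drops to a single bond. I commit to that as the drawn change. On the right-hand side C1 is saturated. The chlorovinyl group now hangs on a carbon outside the diene. The methyl group now stands on an alkene carbon.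

Next I retell the forecast. The forecaster reasoned that the chlorovinyl unit would lose its conjugation with the diene in the product. It reasoned that the relaxed arrangement of the product diene would partly compensate. From that balance the transition state should sit central on the path. The forecaster expected H6-C6 to be the longer of the two distances at the transition state. H6-C1 would then be the shorter one.

The barrier came from a separate line of thought. The forecaster pictured the hydrogen bridging the two ends of the chain in a cyclic arrangement. It judged that arrangement to be the main cost of the climb. It thought the lost conjugation would add to that cost. It reasoned that freezing the chain into the cyclic geometry would add an entropic cost in free energy. The forecaster concluded with one figure for the barrier.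

Now I turn to the calculation. I take the energies, then the lengths, then the bonds, then how far they have come.

Barriers are counted from the reactant at its lowest located minimum; unless something else is named they are given in free energy (harmonic, 1 atm), in the gas phase, at ωB97M-V/def2-TZVP//B3LYP-D3(BJ)/def2-SVP.

How high is the climb? The calculation arrives at a 39.7 kcal/mol barrier in free energy (harmonic, 1 atm) above the reactant at its lowest located minimum at ωB97M-V/def2-TZVP//B3LYP-D3(BJ)/def2-SVP in the gas phase.

The blind forecast of 36.0 kcal/mol for the barrier in free energy (harmonic, 1 atm) above the reactant at its lowest located minimum at ωB97M-V/def2-TZVP//B3LYP-D3(BJ)/def2-SVP in the gas phase was 3.7 kcal/mol too low.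

What separates the two sides? Next comes a 1.1 kcal/mol reaction energy in free energy (harmonic, 1 atm) between the separate, relaxed molecules of the two sides at ωB97M-V/def2-TZVP//B3LYP-D3(BJ)/def2-SVP in the gas phase.

Now the saddle point itself. It has a single imaginary frequency of 1462i cm-1. The path has a single stage.

I take the breaking bond next. The path opens with H6-C6 at 1.10 Å at the reactant end of the path. The optimised structure then has H6-C6 at 1.43 Å at the transition state.

The forecast of 1.46 Å for H6-C6 was 0.03 Å too long, which counts as a hit.

Now the forming bond. The same structure has H6-C1 at 1.48 Å.

The forecast of 1.42 Å for H6-C1 was 0.06 Å too short, which counts as a hit.

The path closes with H6-C1 at 1.11 Å at the product end of the path.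

Lengths are done, and I move on to electrons. By bond order is meant the Wiberg bond order in the IAO basis, by charge the IAO charge, at B3LYP-D3(BJ)/def2-SVP.

The two bonds to H6 carry an H6-C6 bond order of 0.47 at the transition state and an H6-C1 bond order of 0.43. In the carbon chain, the pair that ends up double has a C6-C5 bond order of 1.39 and a C8-C7 bond order of 1.52. The pair that ends up single has a C5-C8 bond order of 1.40 and a C7-C1 bond order of 1.30.

Where does the charge sit? The hydrogen itself has 0.13 e on H6 at the reactant end of the path and 0.13 e on H6 at the transition state. The carbon it leaves has -0.23 e on C6 at the reactant end of the path and -0.18 e on C6 at the transition state. The carbon it reaches has -0.15 e on C1 at the reactant end of the path and -0.20 e on C1 at the transition state.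

Then the motion over the saddle. Of the stretching of the two forming and breaking bonds in the imaginary mode, H6-C6 makes up 52%.

How far has each of the two come? H6-C6 stands at 51% of its change in bond order at the transition state, and H6-C1 stands at 46% of its change in bond order. I close on one figure for both: the two forming and breaking bonds have made 48% of their change in bond order on average.

The blind forecast that the transition state would be central holds: the saddle point is central.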